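The bonds to be made and broken, in `C[CH:2](N)[NH:7][CH:9]=[O:5]>>[H]/[N:7]=[CH:9]/[O:5][CH:2](C)N`, are C2-O5 and C2-N7. The steps classed with this one are steps that start from one molecule, taken from two public data sets and computed anew; they share one pattern of bonds with it: a carbon-oxygen bond forms, a carbon-nitrogen bond breaks, a carbon-nitrogen single bond becomes a double bond and a carbon-oxygen double bond becomes a single bond. Of a structure only the changing bonds, and which of them have an atom in common, decide on membership; 10 non-hydrogen atoms is the largest member's size.

The reactant is a formamide with a substituent on its nitrogen. N7 carries one hydrogen and stands between two carbons. One is C9, the formyl carbon, which bears one hydrogen and the double bond to O5. The other is C2, a saturated carbon with a methyl group, an amino group and one hydrogen, so C2 has two nitrogens on it, N7 and the amino nitrogen. O5 is joined to C2 only through C9 and N7. In this step C2 passes from nitrogen to oxygen within the one molecule, and nothing enters or leaves. At the saddle point C2, N7, C9 and O5 form a ring of four atoms. N7-C9 rises to a double bond, and C9-O5 drops to a single bond. The product is an isomer of the reactant, an imidate: O5 now links C9 to C2, N7 keeps only its hydrogen and its double bond to C9, and C2 carries one nitrogen and one oxygen.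

Counted from the minimum at the reactant end of the path: electronic energies, gas phase, geometries from B3LYP-D3(BJ)/def2-SVP throughout. Between M06-2X/def2-TZVP and ωB97M-V/def2-TZVP this step's barrier moves by -1.6 kcal/mol: from 50.1 kcal/mol to 48.5 kcal/mol. In its class, 122 steps computed alike, the same change comes to -2.3 kcal/mol in the median and to between -3.6 kcal/mol and -1.6 kcal/mol in eight of ten: this step lies at the upper edge of that span. A next step of this class computed alike: its barrier at M06-2X/def2-TZVP plus the class's median, give or take 1.3 kcal/mol, is what to expect at ωB97M-V/def2-TZVP: it held in eight of ten or more of these steps. With nothing added this step's barriers at M06-2X/def2-TZVP and at ωB97M-V/def2-TZVP lie 1.6 kcal/mol apart; with the median added the sum reads 47.8 kcal/mol and misses by 0.7 kcal/mol: within the allowance. The 122 steps counted include this step.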